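The question is which bonds have to be made and broken in the step `C/[CH:2]=[N+:6](/C)[O-:7].N#CC[N:9]=[CH2:4]>>C[C@H:2]1[N:6](C)[O:7][N:9](CC#N)[CH2:4]1`, and where the shift of its computed barrier stands in its class.

The step drawn here, read from left to right, is a 1,3-dipolar cycloaddition of a nitrone to an imine. This way round is one of two ways in which these two partners could add; calculation alone does not settle which way such partners take in an experiment.

C2-C4 forms and O7-N9 forms, and no bond is drawn as breaking. C2-N6 drops to a single bond, and C4-N9 drops to a single bond. One molecule is the nitrone: C2 carries a methyl group and one hydrogen and is double-bonded to N6, while N6 carries a methyl group of its own and O7. The nitrone has a formal positive charge on N6 and a formal negative charge on O7. The other molecule is the imine: C4 is a methylene end, double-bonded to N9, and N9 carries the cyanomethyl group. The product is a neutral five-membered ring of C2, N6, O7, N9 and C4, with three heteroatoms in a row. In that ring C2 is a stereocentre, drawn with one configuration, and C4 is a ring methylene.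

Every barrier is taken from the separated molecules; one level serves throughout, B3LYP-D3(BJ)/def2-SVP, and the energies are electronic; the structures are the gas-phase ones throughout, and a solvent model is laid on them in single-point calculations. For this step a barrier of 13.5 kcal/mol in the gas phase stands beside one of 17.2 kcal/mol in a conductor-like polarizable continuum model of acetonitrile; that makes a shift of +3.7 kcal/mol. Across the 63 steps counted in this class, the shifts centre on a median of +3.7 kcal/mol, with eight of ten inside +2.4 kcal/mol to +4.8 kcal/mol; this step, itself not counted, lies within that span; this step carries the note above, and most steps with such a note were left out of such counts. If a further step of this class is in question, the class's rule gives that step's barrier in the conductor-like model of acetonitrile as the one in the gas phase plus 3.7 kcal/mol, plus or minus 1.3 kcal/mol (so far does the span reach from its median); that margin is on the change of medium alone. For the step at hand, 13.5 kcal/mol plus 3.7 kcal/mol gives 17.2 kcal/mol, the very value computed in the conductor-like model of acetonitrile, to the tenth; had nothing been added, 3.7 kcal/mol would lie between the two.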